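`CC[S@@+:1]([CH2:4][CH3:6])[CH-:5]c1ccc([N+](=O)[O-])cc1`

Keep your eye on three bonds, H6-C5, H6-C6 and C4-S1, as you read the reaction: `CC[S@@+:1]([CH2:4][CH3:6])[CH-:5]c1ccc([N+](=O)[O-])cc1>>[CH2:6]=[CH2:4].CC[S:1][CH2:5]c1ccc([N+](=O)[O-])cc1`. The step drawn here, read from left to right, is an alpha',beta elimination of a free sulfonium ylide over five centres, the ylide carbon taking the beta hydrogen, giving an alkene and a sulfide.

What do you have on the left? One molecule, a sulfonium ylide. S1 carries the formal positive charge and three carbons: an unlabelled ethyl group, the ethyl group made of C4 and C6, and C5. C4 carries two hydrogens besides S1 and C6, and C6 carries three, H6 among them. C5 carries the formal negative charge, one hydrogen of its own and a benzene ring, and that ring has a nitro group para to C5.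

What do you have on the right? Two molecules. One is ethene, made of C4 and C6. The other is a neutral sulfide, in which S1 is bonded to two carbons, those of the unlabelled ethyl group and C5.

Now take the bonds one at a time. Which bond is new? H6-C5 forms, and C5 holds two hydrogens between S1 and the ring. Which bonds are gone? H6-C6 breaks, as H6 passes from C6 to C5. C4-S1 breaks, and the two-carbon unit leaves S1. Where are the formal charges of S1 and C5 on the right? You will find none on either atom. And the bond between the two departing carbons? C6-C4 rises to a double bond.

Electronic energies in the gas phase are used throughout; only the level of the energy changes: the geometries are those of B3LYP-D3(BJ)/def2-SVP; each reaction energy is taken between the separate, relaxed molecules of the two sides. The reaction energy of this step is -18.2 kcal/mol at B3LYP/def2-SVP, -14.0 kcal/mol at B3LYP-D3(BJ)/def2-SVP; that is a shift of +4.2 kcal/mol. For this class (50 counted steps), the median shift is +7.3 kcal/mol, with eight of ten between +5.0 kcal/mol and +9.6 kcal/mol; this step, one of those counted, lies under that span. On a further step of the class, the reaction energy at B3LYP-D3(BJ)/def2-SVP is estimated as the one at B3LYP/def2-SVP plus 7.3 kcal/mol, usually to within 2.3 kcal/mol, as far as that span reaches from the median; such a margin covers the move from one level to the other and says nothing of the error left at the second. This step by the rule: -18.2 kcal/mol plus 7.3 kcal/mol comes to -10.9 kcal/mol; at B3LYP-D3(BJ)/def2-SVP the calculation gives -14.0 kcal/mol, a gap of 3.1 kcal/mol, outside the margin.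

How often such an estimate holds was counted on some computed cases of the class; for further cases it may hold less often.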